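`O=[C:9]1[CH:1]=[CH:2][C@@:3]1(F)c1ccco1`

Take the structures as drawn and start with what sits on the atoms that will react. C3 is a ring carbon that bears a fluorine and a furyl group, and it carries no hydrogen. Beside it stands C9, the carbonyl carbon, with its oxygen. C1 and C2 each bear one hydrogen, and a double bond joins them. The ring as drawn has four members. Now read the reaction from left to right: `O=[C:9]1[CH:1]=[CH:2][C@@:3]1(F)c1ccco1>>O=[C:9]=[CH:1]/[CH:2]=[C:3](\F)c1ccco1`. As drawn, from left to right, this step is an electrocyclic ring opening of a cyclobutenone to a vinylketene.

Which bonds have to change? Compare the two sides atom by atom. C9-C3 breaks, and the four-membered ring is gone with it. C9-C1 rises to a double bond, so C9 ends up with two double bonds, one to its oxygen and one to C1. C2-C3 rises to a double bond as well, and C1-C2 drops to a single bond. The fluorine and the furyl group stay on C3 on both sides, and the furyl ring is drawn the same on the right as on the left.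

What can you forecast from these drawings alone? Start with the height of the barrier. The forecaster reasoned that the furyl group would rotate outward and the fluorine inward. It thought that the inward fluorine would raise the transition state by pushing its lone pairs toward the developing pi system. The forecaster argued that the outward furyl group would conjugate with the new double bond and lower the barrier somewhat. It thought that the oxygen on C9 would also help by delocalizing the developing ketene. The forecaster concluded that these helpers would offset the fluorine only in part.

Next, the place of the transition state on the path. The forecaster reasoned that the reaction energy would stay small and that the breaking bond would have to stretch before conjugation paid off; it concluded that the transition state would be central. And the shape of the path? The forecaster judged that the path would hold a single event with no intermediate.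

Now turn to the calculation and follow the path from its reactant end. Barriers are counted from the minimum at the reactant end of the path; unless something else is named they are given in electronic energy, in the gas phase, at B3LYP-D3(BJ)/def2-SVP. The charges are IAO charges and the bond orders are of Wiberg's kind, in the IAO basis.

Keep your eye on C9-C3, the bond that breaks. 2% into the stretch of the path in which the bonds change, the electronic energy at B3LYP-D3(BJ)/def2-SVP in the gas phase stands at 6.2 kcal/mol above the minimum at the reactant end of the path; C9-C3 is 1.68 Å long (bond order 0.80). Move along the path and look at the same bond again. 49% into that stretch the energy stands at 23.0 kcal/mol; C9-C3 is 2.00 Å long (bond order 0.54). At 49% of that stretch the path is not yet at its end: the energy there lies 37.9 kcal/mol above the minimum at the product end of the path. The step has a reaction energy in electronic energy between the minima at the two ends of the path at B3LYP-D3(BJ)/def2-SVP in the gas phase that comes to -14.9 kcal/mol.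

Where on the path does C9-C3 reach its midpoint? C9-C3 is half changed at 57% of the stretch of the path in which the bonds change. And where is the transition state? The transition state comes at 64% of that stretch. The blind forecast that the transition state would be central does not hold: judged by how far the bond changes have come, the transition state is late.

How high is that saddle point? The calculation arrives at a barrier in electronic energy above the minimum at the reactant end of the path at B3LYP-D3(BJ)/def2-SVP in the gas phase that comes to 26.5 kcal/mol. Beside that value stands a barrier in electronic energy above the minimum at the reactant end of the path at ωB97M-V/def2-TZVP//B3LYP-D3(BJ)/def2-SVP in the gas phase that comes to 32.5 kcal/mol. As to the height, the blind forecast of 30.0 kcal/mol for the barrier in electronic energy above the minimum at the reactant end of the path at B3LYP-D3(BJ)/def2-SVP in the gas phase lies 3.5 kcal/mol over the calculated value. The blind forecast that the path would run in one stage holds: the path has a single stage.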